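Put yourself in the forecaster's seat, with nothing but the two drawn molecules before you. The forecaster reasoned that the central carbon of the cumulene would draw the amino nitrogen strongly, so that the new carbon-nitrogen bond should be close to made at the saddle point. It thought the lone pair on that nitrogen was shared with the neighbouring imine unit, which should blunt the attack. The forecaster judged the letting-go of the formimidoyl carbon by nitrogen to be the hard part, and it expected only weak repayment from the oxygen that catches this carbon across a small ring. A costly climb was therefore expected. The forecaster pictured the carbon-oxygen contact as still long while the carbon-nitrogen contact should already be short. Weighing the one against the other, the forecaster concluded that the saddle point should be neither reactant-like nor product-like.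

Now, who is who? In the naming used from here on, partner A is `C=[C:9]=[O:1]`, which bears O1 and C9, and partner B is `C/N=[CH:2]\[NH2:6]`, which bears C2 and N6. Read the changes off the drawings with me. C9-N6 forms, C2-O1 forms, and N6-C2 breaks. The amino group moves from C2 to C9, and O1 takes its place on C2. At the transition state the reacting atoms O1, C9, N6 and C2 form a ring of four atoms.

How short is the carbon-nitrogen contact at the saddle point? The optimised structure has C9-N6 at 1.49 Å at the transition state. On this distance, the forecast of 1.60 Å for C9-N6 is 0.11 Å longer than the calculated value and counts as a hit. And the contact to oxygen? There the same structure shows C2-O1 at 1.92 Å. The forecast of 1.95 Å for C2-O1 is 0.03 Å longer than the calculated value and counts as a hit. The bond that has to go is found with N6-C2 at 1.78 Å, and the minimum it starts from has N6-C2 at 1.39 Å at the reactant end of the path.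

Lengths tell you where the atoms are; how far has each bond come? One convention before we count: by bond order is meant the Wiberg bond order in the IAO basis, by charge the IAO charge, at B3LYP-D3(BJ)/def2-SVP. In the calculation, C9-N6 has made 79% of its change in bond order at the transition state, while C2-O1 has made 36% of its change in bond order. For the breaking bond, N6-C2 has made 52% of its change in bond order. You can also take the three at once: on average the three forming and breaking bonds stand at 55% of their change in bond order. That brings us to where the saddle point lies on the path, and the blind forecast that the transition state would be central holds: the saddle point is central.

What remains is the height of the climb. You need to know what kind of number you are about to hear: what follows is electronic energy at ωB97M-V/def2-TZVP on geometries from B3LYP-D3(BJ)/def2-SVP in the gas phase wherever nothing else is named, with each barrier counted from the complex of the two partners. For this transfer the computed path has a barrier of 40.7 kcal/mol in electronic energy above the complex of the two partners at ωB97M-V/def2-TZVP//B3LYP-D3(BJ)/def2-SVP in the gas phase. Set against that height, the blind forecast of 34.0 kcal/mol for the barrier in electronic energy above the complex of the two partners at ωB97M-V/def2-TZVP//B3LYP-D3(BJ)/def2-SVP in the gas phase lies 6.7 kcal/mol under the calculated value.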